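`[H]/[N:7]=[C:9](\O)[CH2:2]/[C:5](C)=N\C`

Question: how does the imidoyl carbon C5 in `[H]/[N:7]=[C:9](\O)[CH2:2]/[C:5](C)=N\C` pass from C2 to N7, where on the path does the transition state lie, and how high is the barrier?

Read the drawn structures to begin with. In the reactant C2 is a methylene carbon joined to two carbons. One of them is C9, which bears a hydroxyl group and is doubly bonded to N7; N7 carries a hydrogen. The other is C5, which bears a methyl group and is doubly bonded to a nitrogen that carries a methyl group of its own. In the product `C/N=[C:5](/C)[NH:7][C:9](O)=[CH2:2]` C5 keeps its methyl group and its imine nitrogen. It now sits on N7, and C2 has become a terminal methylene end. Four changes are needed. N7-C5 forms. C5-C2 breaks. C9-C2 rises to a double bond. N7-C9 drops to a single bond. The reacting atoms N7, C9, C2 and C5 form a ring of four atoms at the transition state.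

What would one expect from the structures alone? The forecaster reasoned that a shift through four centres should be costly, since the migrating carbon would be gripped by a weakened old bond and an incomplete new one. It reasoned that C5 would take on cationic character, which its methyl group and the neighbouring imine nitrogen should partly steady, while the remaining fragment would carry enolate-like negative character. The forecaster concluded that this polar help would reduce the cost but should leave it expensive. The forecaster judged C5-C2 the weaker and more polarizable bond, so it expected that bond to stretch before N7-C5 closed. The forecaster assumed a mildly exothermic step with both partial bonds balanced in the ring, so the transition state should be central. The forecaster pictured a continuous motion over a single saddle, so the path should run in one stage.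

Now follow the path from the reactant end. Two conventions come in here: by bond order is meant the Wiberg bond order in the IAO basis, and unless something else is named, an energy here is an electronic energy at B3LYP-D3(BJ)/def2-SVP in the gas phase, and a barrier is counted from the minimum at the reactant end of the path. The thing to look at near the start of the stretch is the distance from N7 to C5 across the ring, set beside the bond that still ties C5 to C2: at 4% of the stretch of the path in which the bonds change the electronic energy at B3LYP-D3(BJ)/def2-SVP in the gas phase is 21.8 kcal/mol above the minimum at the reactant end of the path, with N7-C5 at 2.21 Å (bond order 0.07), C5-C2 at 1.64 Å (0.90).

Next, look at the top of the profile, asking how the migrating carbon is shared between its two partners. In the calculation at 40% of that stretch the energy is 57.3 kcal/mol, with N7-C5 at 1.78 Å (bond order 0.54), C5-C2 at 2.05 Å (0.46). This point is the saddle itself: the transition state lies at 40% of the stretch of the path in which the bonds change. The blind forecast that the transition state would be central holds: judged by how far the bond changes have come, the transition state is central.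

Do the two bonds at C5 change one after the other? The calculation locates each crossing: C5-C2 is half changed at 38% of the stretch of the path in which the bonds change, and N7-C5 is half changed at 41% of that stretch. Turning to the sequence: the blind forecast that C5-C2 would change before N7-C5 along the path stays open: the calculation does not settle it. As for the form of the profile, the forecast that the path would run in one stage holds: the path has a single stage.

How high is the barrier? The path's own level yields a barrier in electronic energy above the minimum at the reactant end of the path at B3LYP-D3(BJ)/def2-SVP in the gas phase that comes to 57.3 kcal/mol. A single-point energy on the same geometries gives a barrier in electronic energy above the minimum at the reactant end of the path at ωB97M-V/def2-TZVP//B3LYP-D3(BJ)/def2-SVP in the gas phase that comes to 61.4 kcal/mol. The blind forecast of 40.0 kcal/mol for the barrier in electronic energy above the minimum at the reactant end of the path at B3LYP-D3(BJ)/def2-SVP in the gas phase was 17.3 kcal/mol too low.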